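`[CH2:2]=[NH+:9][CH2-:6].C[C:7](CC#N)=[CH2:5]`

In both reactions the dipole is the same, `C=[NH+][CH2-]`, and the alkene has the same skeleton: a methylene end, C5, and an inner carbon, C7, that carries a methyl group. The bond changes as drawn are also common to the pair, and the cyanomethyl case stands for both: `[CH2:2]=[NH+:9][CH2-:6].C[C:7](CC#N)=[CH2:5]>>C[C@@:7]1(CC#N)[CH2:6][NH:9][CH2:2][CH2:5]1`. Two bonds form in this one step, C2-C5 and C6-C7, and they close a ring of five atoms. C2-N9 drops to a single bond, and C5-C7 drops to a single bond.

What differs is the second carbon group on C7. It is cyanomethyl in `[CH2:5]=[C:7](C)CC#N` and (methoxycarbonyl)methyl in `[CH2:5]=[C:7](C)CC(=O)OC`. The change therefore sits directly on an atom that takes on a new bond, while the cyano carbon and the ester carbon each stand one methylene away from C7. C5, at the other end of the alkene, is the neighbour of that atom.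

This leaves three open questions. What does the exchange of groups do to the barrier? How far has each new bond come at the transition state? What charge sits on C6, the dipole carbon that bonds to C7?

Energies are given in electronic energy at ωB97M-V/def2-TZVP//B3LYP-D3(BJ)/def2-SVP in the gas phase and a barrier is counted from the separated molecules, unless something else is named. For this pair of alkenes, from the cyanomethyl member to the (methoxycarbonyl)methyl member the barrier in electronic energy above the separated molecules at ωB97M-V/def2-TZVP//B3LYP-D3(BJ)/def2-SVP in the gas phase goes up by 2.0 kcal/mol, from -2.8 kcal/mol to -0.8 kcal/mol.

The charges are IAO charges and the bond orders are of Wiberg's kind, in the IAO basis, at B3LYP-D3(BJ)/def2-SVP. The bond that ends on the substituted carbon is C6-C7: C6-C7 stands at 22% of its change in bond order at the transition state of the cyanomethyl member, and C6-C7 stands at 27% of its change in bond order at the transition state of the (methoxycarbonyl)methyl member. The bond at the methylene end of the alkene is C2-C5: C2-C5 stands at 24% of its change in bond order at the transition state of the cyanomethyl member, and C2-C5 stands at 29% of its change in bond order at the transition state of the (methoxycarbonyl)methyl member. Comparing the two bonds within each member, at the transition state of the cyanomethyl member, C2-C5 and C6-C7 are about equally far along. The second member reads alike: C2-C5 and C6-C7 are about equally far along at the transition state of the (methoxycarbonyl)methyl member. As for the position along the path, the transition state is early in both members.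

The partner of C7 in the dipole carries a charge of -0.31 e on C6 at the transition state of the cyanomethyl member, beside a charge of -0.29 e on C6 at the transition state of the (methoxycarbonyl)methyl member. For the remaining carbons of the new ring, the two members are about the same in the charge on C2, the charge on C5 and the charge on C7, all at the transition state.

The step ends at the two ring products, and there the reaction energy in electronic energy between the separate, relaxed molecules of the two sides at ωB97M-V/def2-TZVP//B3LYP-D3(BJ)/def2-SVP in the gas phase for the cyanomethyl member, -73.4 kcal/mol, is lower than that for the (methoxycarbonyl)methyl member, -72.3 kcal/mol.

A second look at the pair of barriers concerns the functional used for the geometries, and there the barrier in electronic energy above the separated molecules at B3LYP-D3(BJ)/def2-SVP in the gas phase for the cyanomethyl member, -5.7 kcal/mol, is lower than that for the (methoxycarbonyl)methyl member, -4.2 kcal/mol.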